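Reading the drawing first: `O=c1o[cH:8][c:9](-c2ccccc2)[cH:4][cH:3]1.[CH:2]#[CH:6]>>O=C1O[C@H:8]2[C:9](c3ccccc3)=[CH:4][C@@H:3]1[CH:2]=[CH:6]2`. In the ring partner, `O=c1[cH:3][cH:4][c:9](-c2ccccc2)[cH:8]o1`, C3 sits next to the carbonyl carbon, C8 carries the ring oxygen, and C9, next to C8, carries a phenyl group. C4 links C3 to C9 and bears a hydrogen. The other partner is `[CH:2]#[CH:6]`, with C2 and C6 as the carbons of the triple bond. Two bonds form, C3-C2 and C8-C6, and the product is a bridged bicyclic lactone.

The one change: in the methyl member the partner is `[CH:2]#[C:6]C`, with a methyl group in place of the hydrogen on C6. The group therefore sits directly on an atom that gains a bond, and that bond is C8-C6.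

The forecaster reasoned that the triple bond would donate into the ring, with positive character building at C6. The forecaster expected the methyl group to stabilize that charge and to raise the energy of the filled orbital of the triple bond. The forecaster thought that any cost of the group at the C8-C6 end would be small, since that bond should be the less developed one. The forecaster concluded that the methyl member would have the lower barrier by a definite gap.

The level is ωB97M-V/def2-TZVP//B3LYP-D3(BJ)/def2-SVP in the gas phase and the energies are given in electronic energy, unless something else is named; a barrier is counted from the separated molecules. The blind forecast that the methyl member would have the lower barrier does not hold: the barrier in electronic energy above the separated molecules at ωB97M-V/def2-TZVP//B3LYP-D3(BJ)/def2-SVP in the gas phase for the hydrogen member, 21.4 kcal/mol, is lower than that for the methyl member, 22.6 kcal/mol. On the size of the gap, the blind forecast of 1.2 kcal/mol for the gap by which the methyl member would lie below the other, both barriers taken in electronic energy above the separated molecules at ωB97M-V/def2-TZVP//B3LYP-D3(BJ)/def2-SVP in the gas phase, came out 2.4 kcal/mol too large. Written from one member to the other, the barrier in electronic energy above the separated molecules at ωB97M-V/def2-TZVP//B3LYP-D3(BJ)/def2-SVP in the gas phase of the methyl member lies 1.2 kcal/mol above that of the hydrogen member.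

Now the two saddle points. The charges are IAO charges and the bond orders are of Wiberg's kind, in the IAO basis, at B3LYP-D3(BJ)/def2-SVP. The transition state is early in both members. The bond that carries the group at one end is C8-C6: C8-C6 at the transition state of the methyl member, 2.19 Å, is longer than that bond at the transition state of the hydrogen member, 2.15 Å. Then the other new bond, C3-C2: C3-C2 at the transition state of the hydrogen member, 2.31 Å, is longer than that bond at the transition state of the methyl member, 2.26 Å. Inside the hydrogen member, C3-C2 at the transition state of the hydrogen member, 2.31 Å, is longer than C8-C6, 2.15 Å. Inside the methyl member, C3-C2 at the transition state of the methyl member, 2.26 Å, is longer than C8-C6, 2.19 Å. By these lengths, the forecaster's guess that C8-C6 would be the less developed bond does not hold. Counted as progress of each bond, at the transition state of the methyl member, C8-C6 and C3-C2 are about equally far along.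

Next the charges, starting at the carbon that was changed: the charge on C6 at the transition state of the hydrogen member, -0.20 e, is more negative than that at the transition state of the methyl member, -0.02 e. At its neighbour in the triple bond, the charge on C2 at the transition state of the methyl member, -0.21 e, is more negative than that at the transition state of the hydrogen member, -0.18 e. On the ring side, the two members are about the same in the charge on C3 and the charge on C8, all at the transition state.

At the end of the step, the reaction energy in electronic energy between the separate, relaxed molecules of the two sides at ωB97M-V/def2-TZVP//B3LYP-D3(BJ)/def2-SVP in the gas phase for the hydrogen member, -41.7 kcal/mol, is lower than that for the methyl member, -40.2 kcal/mol. A second pair of barriers to keep in these notes: the barrier in electronic energy above the separated molecules at B3LYP-D3(BJ)/def2-SVP in the gas phase for the methyl member, 18.9 kcal/mol, is higher than that for the hydrogen member, 17.6 kcal/mol.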